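`C[C:1](=N)[CH3:4].CC(O)[NH2:5]`

Seeing the two structures, the forecaster pictured a four-center exchange at the imine carbon. N5 would add to C1, and C4 would leave C1 as a methyl group that should pick up H5 from N5. As drawn, H5-C4 and N5-C1 form, while N5-H5 and C4-C1 break. Methane leaves, and the other product keeps both nitrogens on C1. The atoms C1, C4, H5 and N5 make up the ring of the transition state, a ring of four atoms.

The forecaster reasoned that this small ring would force a bent path on the moving hydrogen. It reasoned that a strong carbon-carbon bond to a methyl group would have to break in the same move. It guessed the height of the barrier from those two costs. The forecaster expected C4-C1 to be stretched at the saddle point, and it expected H5-C4 to be partly made. It concluded that bond making and bond breaking would both be advanced, so the transition state should be central.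

Now the calculation, and names for the two molecules: partner A is `CC([NH2:5])O`, which bears N5 and H5, and partner B is `C[C:1]([CH3:4])=N`, which bears C1 and C4. The saddle point carries a single imaginary frequency of 1225i cm-1. H5-C4 makes up 71% of the stretching of the four forming and breaking bonds in the imaginary mode, and N5-H5 makes up 28% of the stretching of the four forming and breaking bonds in the imaginary mode.

Start with the carbon-carbon bond that breaks. The optimised path has a C4-C1 distance of 1.50 Å at the reactant end of the path, then a C4-C1 distance of 2.25 Å at the transition state. The forecast of 2.10 Å for C4-C1 was 0.15 Å too short, which counts as a hit.

Next, the new bond to the methyl carbon. Its end value is an H5-C4 distance of 1.10 Å at the product end of the path, set against an H5-C4 distance of 1.66 Å at the transition state. The forecast of 1.45 Å for H5-C4 was 0.21 Å too short.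

N5 has two bonds in play. The moving hydrogen starts on it with an N5-H5 distance of 1.02 Å at the reactant end of the path, and the structure then has an N5-H5 distance of 1.13 Å at the transition state. The bond to C1 has an N5-C1 distance of 1.53 Å, beside an N5-C1 distance of 1.37 Å at the product end of the path.

By bond order is meant the Wiberg bond order in the IAO basis, by charge the IAO charge, at B3LYP-D3(BJ)/def2-SVP. How far has each bond come? N5-C1 has made 72% of its change in bond order at the transition state, and C4-C1 has made 67% of its change in bond order. N5-H5 has made 35% of its change in bond order, and H5-C4 has made 21% of its change in bond order. On average the four forming and breaking bonds stand at 49% of their change in bond order. On the look of the saddle point, the blind forecast that the transition state would be central holds: the saddle point is central. The path runs in two stages through a single transition state, with no minimum between them. Along the path N5-H5 lags behind N5-C1, and along the path N5-H5 and H5-C4 change together.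

Charge is worth a note for later. At N5 the calculation has a charge of -0.58 e on N5 at the reactant end of the path, next to a charge of -0.28 e on N5 at the transition state. C4 pairs a charge of -0.40 e on C4 at the reactant end of the path with a charge of -0.72 e on C4 at the transition state. Between the molecules, partner A has given up 0.41 e of charge at the transition state, and partner B has taken up 0.41 e of charge at the transition state.

That leaves the energy. Unless something else is named, an energy here is an electronic energy at M06-2X/def2-TZVP on geometries from B3LYP-D3(BJ)/def2-SVP in the gas phase, and a barrier is counted from the separated molecules. Over the whole step the calculation has a -13.8 kcal/mol reaction energy in electronic energy between the separate, relaxed molecules of the two sides at M06-2X/def2-TZVP//B3LYP-D3(BJ)/def2-SVP in the gas phase. Next the split by partner: the 12.4 kcal/mol of electronic energy to distort partner A, the 100.9 kcal/mol of electronic energy to distort partner B and the electronic interaction energy of -48.4 kcal/mol between them add up to the barrier of 64.9 kcal/mol in electronic energy above the separated molecules at B3LYP-D3(BJ)/def2-SVP in the gas phase. The electronic distortion energy of partner A at B3LYP-D3(BJ)/def2-SVP in the gas phase, 12.4 kcal/mol, is smaller than that of partner B, 100.9 kcal/mol.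

Last, the height itself. Keeping the structures of the saddle point and of the minima on both sides as B3LYP-D3(BJ)/def2-SVP gave them, the barrier in electronic energy above the separated molecules in the gas phase is 64.9 kcal/mol at B3LYP-D3(BJ)/def2-SVP, 74.7 kcal/mol at ωB97M-V/def2-TZVP and 74.2 kcal/mol at M06-2X/def2-TZVP. The blind forecast of 58.0 kcal/mol for the barrier in electronic energy above the separated molecules at M06-2X/def2-TZVP//B3LYP-D3(BJ)/def2-SVP in the gas phase was 16.2 kcal/mol too low.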